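Question: for the addition of the diene `C=C/C=C/C` to the lactone `O=C1C=CCO1`, how high is the barrier, and what does each level of theory applied to the same optimised structures give for it?

Answer. Begin with the drawn structures, `C/[CH:5]=[CH:6]/[CH:2]=[CH2:3].O=C1OC[CH:4]=[CH:7]1>>C[C@H:5]1[CH:6]=[CH:2][CH2:3][C@H:4]2COC(=O)[C@@H:7]12`. In the diene, C5 bears a methyl group, while C3 is an unsubstituted methylene end; C6 and C2 are the inner carbons. In the second molecule, C4 and C7 are the two alkene carbons of a ring of five atoms. C7 stands next to the carbonyl carbon, and C4 stands next to the ring methylene group that is bonded to the ring oxygen. Two bonds form: C3-C4 forms and C5-C7 forms. In the same step C3-C2 drops to a single bond, C6-C5 drops to a single bond and C4-C7 drops to a single bond, while C2-C6 rises to a double bond. The product `C[C@H:5]1[CH:6]=[CH:2][CH2:3][C@H:4]2COC(=O)[C@H:7]21` thus holds a new cyclohexene ring joined to the lactone ring along the bond between C4 and C7. At the saddle point the reacting atoms form a ring of six atoms, and its shape is endo.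

The saddle point and the minima on both sides were optimised at B3LYP-D3(BJ)/def2-SVP; every other level is a single point on these structures. What is open is how high the barrier stands at each level, and how much energy the step sets free. A convention is needed before any energy: unless something else is named, an energy here is an electronic energy at B3LYP-D3(BJ)/def2-SVP in the gas phase, and a barrier is counted from the separated molecules.

At the geometry's own level the calculation finds an 11.6 kcal/mol barrier in electronic energy above the separated molecules at B3LYP-D3(BJ)/def2-SVP in the gas phase. Beside it stands a reaction energy in electronic energy between the separate, relaxed molecules of the two sides at B3LYP-D3(BJ)/def2-SVP in the gas phase that comes to -39.6 kcal/mol.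

Now the second functional, one basis set after another. With the basis set of the geometry kept, the single points yield a 15.3 kcal/mol barrier in electronic energy above the separated molecules at ωB97X-D/def2-SVP//B3LYP-D3(BJ)/def2-SVP in the gas phase. As for the shift, going from B3LYP-D3(BJ)/def2-SVP to ωB97X-D/def2-SVP//B3LYP-D3(BJ)/def2-SVP, in electronic energy in the gas phase, raises the barrier, counted from the separated molecules, by 3.7 kcal/mol. The next basis set brings an 18.0 kcal/mol barrier in electronic energy above the separated molecules at ωB97X-D/6-311+G(d,p)//B3LYP-D3(BJ)/def2-SVP in the gas phase, and going from B3LYP-D3(BJ)/def2-SVP to ωB97X-D/6-311+G(d,p)//B3LYP-D3(BJ)/def2-SVP, in electronic energy in the gas phase, raises the barrier, counted from the separated molecules, by 6.4 kcal/mol. The third basis set leads to a 20.0 kcal/mol barrier in electronic energy above the separated molecules at ωB97X-D/def2-TZVP//B3LYP-D3(BJ)/def2-SVP in the gas phase; here going from B3LYP-D3(BJ)/def2-SVP to ωB97X-D/def2-TZVP//B3LYP-D3(BJ)/def2-SVP, in electronic energy in the gas phase, raises the barrier, counted from the separated molecules, by 8.4 kcal/mol.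

What does the remaining level give? Its result is a 19.1 kcal/mol barrier in electronic energy above the separated molecules at ωB97M-V/def2-TZVP//B3LYP-D3(BJ)/def2-SVP in the gas phase. Going from B3LYP-D3(BJ)/def2-SVP to ωB97M-V/def2-TZVP//B3LYP-D3(BJ)/def2-SVP, in electronic energy in the gas phase, raises the barrier, counted from the separated molecules, by 7.5 kcal/mol. For the energy set free, this level has a reaction energy in electronic energy between the separate, relaxed molecules of the two sides at ωB97M-V/def2-TZVP//B3LYP-D3(BJ)/def2-SVP in the gas phase that comes to -39.8 kcal/mol.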